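Bonds to make and break, read off `CC(=O)[C:2]#[N+:1][O-:9].CC(C)(C)[C:3]#[CH:6]>>CC(=O)[c:2]1[n:1][o:9][c:3](C(C)(C)C)[cH:6]1`: C2-C6 and O9-C3 are the two new ones, and no bond is drawn as broken outright. As drawn, from left to right, this step is a 1,3-dipolar cycloaddition of a nitrile oxide to an alkyne. Left side, two molecules. The nitrile oxide is a chain of C2, N1 and O9: C2-N1 is drawn as a triple bond, N1 carries a formal plus charge, O9 a formal minus charge, and C2 bears an acetyl group. The alkyne is tert-butylacetylene: C6 is its terminal carbon with one hydrogen, C3 its internal carbon with the tert-butyl group, and C6-C3 is a triple bond. Right side, one molecule: an isoxazole, a five-membered ring built from those five atoms. Note for later: C2-N1 is a double bond in that ring, and C6-C3 is a double bond too. N1 and O9 carry no formal charge there. Placement of the groups: the acetyl carbon C2 and the tert-butyl carbon C3 are ring atoms with C6 and its hydrogen between them, and the tert-butyl carbon is the one bonded to O9. Each reaction energy is taken between the separate, relaxed molecules of the two sides; both levels are run on one set of geometries, from B3LYP-D3(BJ)/def2-SVP; electronic energies in the gas phase are used throughout. At B3LYP-D3(BJ)/def2-SVP this step's reaction energy is -86.6 kcal/mol; at ωB97M-V/def2-TZVP it is -90.5 kcal/mol; the shift is -3.9 kcal/mol. Over 231 counted steps of this class, shifts run from -4.5 kcal/mol to -2.6 kcal/mol in eight cases of ten, with a median of -3.5 kcal/mol; this step, one of those counted, lies inside that span. With a further step of this class in hand, take 3.5 kcal/mol off its reaction energy at B3LYP-D3(BJ)/def2-SVP to estimate the one at ωB97M-V/def2-TZVP, usually to within 1.0 kcal/mol (how far that span reaches from its median); the margin tells how well the one level can stand in for the other in this class, not how accurate either is. Worked on this step, -86.6 kcal/mol less 3.5 kcal/mol makes -90.1 kcal/mol; at ωB97M-V/def2-TZVP the calculation gives -90.5 kcal/mol, a gap of 0.4 kcal/mol, inside the margin.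

How often such an estimate holds was counted on some computed cases of the class; for further cases it may hold less often.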